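Begin with what is drawn, and trust nothing else: `c1csc([C:1]#[N+:7][O-:8])c1.O=C[C:4](Cl)=[CH2:5]>>O=C[C@@:4]1(Cl)[C:1](c2cccs2)=[N:7][O:8][CH2:5]1`. On the left, C1 carries a thiophene ring and a triple bond to N7. N7 bears a positive formal charge and is joined to O8, which bears a negative one. In the other reactant, C4 carries a chlorine atom and an aldehyde group, and its double bond runs to C5, a methylene end. As drawn, from left to right, this step is a 1,3-dipolar cycloaddition of a nitrile oxide to an alkene.

Now compare the two sides of the arrow. C1-C4 is a new bond and O8-C5 is a new bond, so C1, N7, O8, C5 and C4 close into a ring of five atoms. C4-C5 drops to a single bond. C1-N7 is triple on the left and double on the right, and the formal charges on N7 and O8 are gone. The thiophene ring stays on C1, and C4 keeps its chlorine atom and its aldehyde group. The drawing stops there: it holds no energy and gives no place for the transition state on the path.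

Two conventions stand behind the numbers. Unless the sentence names something else, read every energy as electronic energy at B3LYP-D3(BJ)/def2-SVP in the gas phase and every barrier as measured from the complex of the two partners. By bond order is meant the Wiberg bond order in the IAO basis, by charge the IAO charge.

Take the two pairs of atoms that have to meet. How far apart are C1 and C4, and O8 and C5, near the start of the stretch? 2% of the way along the stretch of the path in which the bonds change, the electronic energy at B3LYP-D3(BJ)/def2-SVP in the gas phase lies 6.0 kcal/mol above the complex of the two partners; C1-C4 measures 2.69 Å (bond order 0.03), O8-C5 measures 2.42 Å (0.08).

How high is the pass? The calculation gives a 14.8 kcal/mol barrier above the complex of the two partners, in electronic energy at B3LYP-D3(BJ)/def2-SVP in the gas phase. A second level gives a 16.3 kcal/mol barrier above the complex of the two partners, in electronic energy at ωB97M-V/def2-TZVP//B3LYP-D3(BJ)/def2-SVP in the gas phase.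

Where on the path does that pass lie? 41% of the stretch of the path in which the bonds change lies before the transition state.

And how far have the two new bonds come there, judged by bond order? The two forming bonds have made 31% of their change in bond order at the transition state, on average: by that measure (under 40% early, over 60% late) it is early; where it lies on the way, in per cent of the stretch, is another measure.

The reacting atoms at this transition state form a ring of five atoms. It is s-cis: the oxygen of the carbonyl group on C4 stands on the same side of its bond to C4 as the double bond C4-C5. Along the path the bonds change in one stage.

Past the pass, what do C1-C4 and O8-C5 measure, and where does the energy stand? 75% of the way along the stretch of the path in which the bonds change, the electronic energy at B3LYP-D3(BJ)/def2-SVP in the gas phase lies 1.4 kcal/mol below the complex of the two partners; C1-C4 measures 1.88 Å (bond order 0.68), O8-C5 measures 1.71 Å (0.75).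

From the point at 75% of that stretch the energy has 30.1 kcal/mol yet to fall to the minimum at the product end of the path. The step has a reaction energy of -31.5 kcal/mol between the minima at the two ends of the path, in electronic energy at B3LYP-D3(BJ)/def2-SVP in the gas phase. B3LYP-D3(BJ)/def2-SVP puts this step's reaction energy too high: on the same geometries ωB97M-V/def2-TZVP gives -40.0 kcal/mol.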